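Reading the groups off the drawing: `[H]/[N:7]=[CH:3]\O.C[C:4](=O)[OH:6]>>C[C:4](=O)[NH:7][CH:3](O)[OH:6]`. In `[H]/[N:7]=[CH:3]\O`, C3 bears a hydroxyl group and a hydrogen, N7 bears one hydrogen, and a double bond joins C3 and N7. In `C[C:4](=O)[OH:6]`, which is acetic acid, C4 bears a methyl group and a carbonyl oxygen, and O6 is the oxygen of its hydroxyl group, still carrying its hydrogen. The step ends in `C[C:4](=O)[NH:7][CH:3](O)[OH:6]`.

This step is classed by the bonds that change in it: a carbon-nitrogen bond forms, a carbon-oxygen bond forms, a carbon-oxygen bond breaks and a carbon-nitrogen double bond becomes a single bond; the other members are steps that start from two molecules, taken from a public data set and computed anew, that share this pattern. Of a structure only the changing bonds, and which of them have an atom in common, decide on membership; 10 non-hydrogen atoms is the largest member's size.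

Now the step in labels, for later me. Two molecules go in and one comes out. N7-C4 forms, which joins the nitrogen of the small molecule to the carbonyl carbon of acetic acid. C4-O6 breaks, which takes the hydroxyl oxygen off that carbon, and C3-O6 forms, which puts the same oxygen on the carbon of the other partner. C3-N7 drops to a single bond. At the saddle point, the reacting atoms C3, N7, C4 and O6 form a ring of four atoms. New in the product: C4 now bears N7 in place of O6, which makes an amide link, and C3 bears two hydroxyl groups, one of them new and built on O6.

Counted from the separated molecules: electronic energies, gas phase, geometries from B3LYP-D3(BJ)/def2-SVP throughout. +2.5 kcal/mol: by so much this step's barrier moves from B3LYP-D3(BJ)/def2-SVP, 44.7 kcal/mol, to ωB97M-V/def2-TZVP, 47.2 kcal/mol. In its class, 70 steps computed alike, the same change comes to +4.3 kcal/mol in the median and to between +2.3 kcal/mol and +7.9 kcal/mol in eight of ten: this step lies inside that span. The barrier at B3LYP-D3(BJ)/def2-SVP with the class's median added came within 3.6 kcal/mol of the barrier at ωB97M-V/def2-TZVP in eight of ten or more of these steps: allow for as much on a next step of the class. Taken as it is, this step's barrier at B3LYP-D3(BJ)/def2-SVP misses the one at ωB97M-V/def2-TZVP by 2.5 kcal/mol; once the median is added the distance is 1.8 kcal/mol (the sum: 49.0 kcal/mol): within the allowance. This step belongs to the 70 steps counted.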